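`C[Si](C)(C)[C:5]#[N+:2][O-:6].CO[C:3]#[CH:1]`

Note to self: start from the groups on the reacting atoms. C5 carries the trimethylsilyl group and is bonded to N2, which bears O6. On the alkyne, C3 carries the methoxy group and C1 is the terminal carbon with its hydrogen.

The whole step as drawn: `C[Si](C)(C)[C:5]#[N+:2][O-:6].CO[C:3]#[CH:1]>>CO[c:3]1[o:6][n:2][c:5]([Si](C)(C)C)[cH:1]1`.

Two bonds form, C5-C1 and O6-C3, so a ring of five atoms closes. In the product, O6 and the methoxy group share C3, the trimethylsilyl group stays on C5, and C1 stands between C5 and C3.

As drawn, from left to right, this step is a 1,3-dipolar cycloaddition of a nitrile oxide to an alkyne.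

What I need to pin down: how high is the barrier of this one saddle point? Which number deserves that name, and how does it move from one kind of energy to the next?

Convention, once: unless something else is named, an energy here is an electronic energy at ωB97M-V/def2-TZVP on geometries from B3LYP-D3(BJ)/def2-SVP in the gas phase, and a barrier is counted from the complex of the two partners. The starting figure for this saddle point is a barrier of 24.3 kcal/mol at ωB97M-V/def2-TZVP//B3LYP-D3(BJ)/def2-SVP in the gas phase, in electronic energy, above the complex of the two partners.

Now go through the kinds of energy in order. Zero-point energy comes in with a barrier of 23.8 kcal/mol at ωB97M-V/def2-TZVP//B3LYP-D3(BJ)/def2-SVP in the gas phase, in electronic energy with zero-point energy, above the complex of the two partners. For the shift itself, at B3LYP-D3(BJ)/def2-SVP in the gas phase, electronic energy with zero-point energy in place of electronic energy moves the barrier, counted from the complex of the two partners, by 0.5 kcal/mol, which counts as about the same.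

The activation quantity that comes next is the heat taken up at constant pressure in going from the starting minimum to the saddle point.

For this step the enthalpy version is a barrier of 23.0 kcal/mol at ωB97M-V/def2-TZVP//B3LYP-D3(BJ)/def2-SVP in the gas phase, in enthalpy, above the complex of the two partners. Its shift, for the record: at B3LYP-D3(BJ)/def2-SVP in the gas phase, enthalpy in place of electronic energy lowers the barrier, counted from the complex of the two partners, by 1.3 kcal/mol.

Free energy with every mode treated as harmonic comes out as a barrier of 26.3 kcal/mol at ωB97M-V/def2-TZVP//B3LYP-D3(BJ)/def2-SVP in the gas phase, in free energy (harmonic, 1 atm), above the complex of the two partners. Here too the shift is worth writing down: at B3LYP-D3(BJ)/def2-SVP in the gas phase, free energy (harmonic, 1 atm) in place of electronic energy raises the barrier, counted from the complex of the two partners, by 2.0 kcal/mol.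

Then the treatment of the low modes, which gives a barrier of 25.1 kcal/mol at ωB97M-V/def2-TZVP//B3LYP-D3(BJ)/def2-SVP in the gas phase, in free energy (low modes after Grimme, 1 atm), above the complex of the two partners. The matching shift: at B3LYP-D3(BJ)/def2-SVP in the gas phase, free energy (low modes after Grimme, 1 atm) in place of electronic energy moves the barrier, counted from the complex of the two partners, by 0.8 kcal/mol, which counts as about the same.

Last knob, the standard state. The harmonic treatment there gives a barrier of 26.3 kcal/mol at ωB97M-V/def2-TZVP//B3LYP-D3(BJ)/def2-SVP in the gas phase, in free energy (harmonic, 1 M), above the complex of the two partners. The Grimme treatment gives a barrier of 25.1 kcal/mol at ωB97M-V/def2-TZVP//B3LYP-D3(BJ)/def2-SVP in the gas phase, in free energy (low modes after Grimme, 1 M), above the complex of the two partners.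

Where does the step lead?

The step has a reaction energy of -73.5 kcal/mol at ωB97M-V/def2-TZVP//B3LYP-D3(BJ)/def2-SVP in the gas phase, in electronic energy, between the minima at the two ends of the path.

The calculation also gives a reaction energy of -68.8 kcal/mol at B3LYP-D3(BJ)/def2-SVP in the gas phase, in electronic energy, between the minima at the two ends of the path.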